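The forecaster could see the structures, the bonds that change, the level and the medium, but it could see no number: no energy, no length, no bond order, no charge. What, then, can be read from the drawing alone? The step as drawn is `COC[C@@H](C)[CH:4]=[O+:3][BH-:1](C)C>>COC[C@@H](C)[CH2:4][O:3][B:1](C)C`.

The step drawn here, read from left to right, is a hydride shift from boron to carbon in the Lewis adduct of a borane and a carbonyl compound.

On the left, B1 carries two methyl groups and H1 and is bonded to O3. B1 bears a formal negative charge and O3 a formal positive one. O3 is double-bonded to C4, and C4 bears one hydrogen and a carbon that carries a methyl group and a methoxymethyl arm. On the right, the former H1 is bonded to C4, B1 has three bonds, and neither B1 nor O3 bears a formal charge. H1-C4 forms, B1-H1 breaks, and C4-O3 drops to a single bond.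

From there, everything further is inference. The forecaster pictured a hydrogen held close to C4 from the start. It assumed that the migration would cost some energy. The forecaster reasoned that pre-organised partners and a carbon of cationic character would keep that cost down. The forecaster concluded with a figure for the barrier. The forecaster reasoned that the transition state should be early because the step should run strongly downhill. It expected B1-H1 to be stretched only moderately and H1-C4 to be still long, and it guessed a length for each.

Each of these claims can now be tested in turn, and the energy comes up for testing before anything else. Here, unless something else is named, an energy here is a free energy (low modes after Grimme, 1 M) at ωB97M-V/def2-TZVP on geometries from B3LYP-D3(BJ)/def2-SVP in the gas phase, and a barrier is counted from the minimum at the reactant end of the path.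

How high is the climb from the adduct? The calculation gives a barrier of 11.4 kcal/mol in free energy (low modes after Grimme, 1 M) above the minimum at the reactant end of the path at ωB97M-V/def2-TZVP//B3LYP-D3(BJ)/def2-SVP in the gas phase. The blind forecast of 9.0 kcal/mol for the barrier in free energy (low modes after Grimme, 1 M) above the minimum at the reactant end of the path at ωB97M-V/def2-TZVP//B3LYP-D3(BJ)/def2-SVP in the gas phase was 2.4 kcal/mol too low.

Is there any stop along the way, an intermediate that would divide the climb? The path has a single stage.

And how do the two ends of the path compare? The step comes with a -42.7 kcal/mol reaction energy in free energy (low modes after Grimme, 1 M) between the minima at the two ends of the path at ωB97M-V/def2-TZVP//B3LYP-D3(BJ)/def2-SVP in the gas phase.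

An energy says nothing yet about the shape of the saddle point, so the next thing to ask for is the geometry around the moving hydrogen. What happens to the bond that holds it to boron? The calculation has B1-H1 at 1.23 Å at the reactant end of the path, and the optimised saddle point has B1-H1 at 1.26 Å at the transition state. The forecast of 1.35 Å for B1-H1 was 0.09 Å too long, which counts as a hit.

What of the carbon on the receiving side? The product has H1-C4 at 1.10 Å at the product end of the path, and the saddle point has H1-C4 at 1.96 Å at the transition state. The forecast of 1.50 Å for H1-C4 was 0.46 Å too short.

Lengths leave open how much of the bonding has changed, and that needs a measure of its own. In what follows, the bond orders are of Wiberg's kind, in the IAO basis and the charges are IAO charges, at B3LYP-D3(BJ)/def2-SVP.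

What do the two bonds to hydrogen look like by that measure? The saddle point shows an H1-C4 bond order of 0.09 at the transition state and a B1-H1 bond order of 0.80. Around the oxygen, the same structure shows a C4-O3 bond order of 1.50 and a B1-O3 bond order of 0.45.

Where does the charge stand on the moving hydrogen? H1 carries -0.07 e on H1 at the reactant end of the path and -0.03 e on H1 at the transition state. And on the atom it leaves? B1 carries 0.09 e on B1 at the reactant end of the path and 0.15 e on B1 at the transition state.

One question remains: how far along the way to the product does the saddle point stand? H1-C4 has covered 10% of the way to its product bond order, and B1-H1 has covered 15% of the way to its product bond order. The two forming and breaking bonds have made 13% of their change in bond order on average, with a synchronicity of 0.78 at the transition state. The blind forecast that the transition state would be early holds: the saddle point is early.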